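What sits on the reacting atoms, before anything else is assumed? The reaction as drawn is `CC(=O)c1cc[n:2]cc1.C=C[CH2:6][Br:5]>>C=C[CH2:6][n+:2]1ccc(C(C)=O)cc1.[Br-:5]`. The first reactant holds a six-membered ring with one nitrogen. That nitrogen is N2, and an acetyl group stands on the ring carbon across from it. C6 is a methylene carbon bonded to Br5 and to a vinyl group. The N2-C6 bond forms and the C6-Br5 bond breaks. The right side of the equation carries a formal positive charge on N2 and a bromide anion. As drawn, from left to right, this step is a Menshutkin-type alkylation of an azine at nitrogen by an alkyl halide.

What would one expect from these groups alone? The forecaster reasoned that the vinyl group would lower the barrier against a simple saturated alkyl bromide. It reasoned that the acetyl group would make the nitrogen lone pair less available and push the barrier up again. The forecaster concluded that the two effects would pull against each other. For the far end of the step, it expected the polar continuum to stabilise the separated charges strongly. The forecaster argued that the step should run clearly downhill, and that the electron-poor ring would trim that gain.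

A sceptic first asks what is meant when someone says "the barrier". One convention has to be fixed. Barriers are counted from the separated molecules; unless something else is named they are given in electronic energy, in a conductor-like polarizable continuum model of acetonitrile, at ωB97M-V/def2-TZVP//B3LYP-D3(BJ)/ma-def2-SVP (with p functions on hydrogen); the geometries were optimised in that medium too. The saddle point stands at a barrier in electronic energy above the separated molecules at ωB97M-V/def2-TZVP//B3LYP-D3(BJ)/ma-def2-SVP (with p functions on hydrogen) in a conductor-like polarizable continuum model of acetonitrile that comes to 14.6 kcal/mol. The blind forecast of 17.0 kcal/mol for the barrier in electronic energy above the separated molecules at ωB97M-V/def2-TZVP//B3LYP-D3(BJ)/ma-def2-SVP (with p functions on hydrogen) in a conductor-like polarizable continuum model of acetonitrile lies 2.4 kcal/mol over the calculated value.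

What happens to that number once the nuclei carry their zero-point motion? The calculation shows a barrier in electronic energy with zero-point energy above the separated molecules at ωB97M-V/def2-TZVP//B3LYP-D3(BJ)/ma-def2-SVP (with p functions on hydrogen) in a conductor-like polarizable continuum model of acetonitrile that comes to 14.9 kcal/mol. What of the thermal terms? Next comes a barrier in enthalpy above the separated molecules at ωB97M-V/def2-TZVP//B3LYP-D3(BJ)/ma-def2-SVP (with p functions on hydrogen) in a conductor-like polarizable continuum model of acetonitrile that comes to 15.2 kcal/mol. The free energy is the next thing to ask for. This same saddle point has a barrier in free energy (harmonic, 1 atm) above the separated molecules at ωB97M-V/def2-TZVP//B3LYP-D3(BJ)/ma-def2-SVP (with p functions on hydrogen) in a conductor-like polarizable continuum model of acetonitrile that comes to 25.6 kcal/mol. How were the low modes handled? Their other treatment brings a barrier in free energy (low modes after Grimme, 1 atm) above the separated molecules at ωB97M-V/def2-TZVP//B3LYP-D3(BJ)/ma-def2-SVP (with p functions on hydrogen) in a conductor-like polarizable continuum model of acetonitrile that comes to 27.2 kcal/mol.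

Which standard state was chosen also has to be known. A standard state names the pressure or concentration at which each dissolved species is reckoned to have its free energy. Taken by concentration, the harmonic count stands at a barrier in free energy (harmonic, 1 M) above the separated molecules at ωB97M-V/def2-TZVP//B3LYP-D3(BJ)/ma-def2-SVP (with p functions on hydrogen) in a conductor-like polarizable continuum model of acetonitrile that comes to 23.7 kcal/mol. Taken the same way, the low-mode count ends at a barrier in free energy (low modes after Grimme, 1 M) above the separated molecules at ωB97M-V/def2-TZVP//B3LYP-D3(BJ)/ma-def2-SVP (with p functions on hydrogen) in a conductor-like polarizable continuum model of acetonitrile that comes to 25.3 kcal/mol.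

There remains the zero itself. Two partners may also be counted from the complex that they form. Counted from that complex, the saddle point stands at a barrier in electronic energy above the complex of the two partners at ωB97M-V/def2-TZVP//B3LYP-D3(BJ)/ma-def2-SVP (with p functions on hydrogen) in a conductor-like polarizable continuum model of acetonitrile that comes to 18.9 kcal/mol. The same zero yields a barrier in free energy (harmonic, 1 atm) above the complex of the two partners at ωB97M-V/def2-TZVP//B3LYP-D3(BJ)/ma-def2-SVP (with p functions on hydrogen) in a conductor-like polarizable continuum model of acetonitrile that comes to 19.6 kcal/mol. How far apart do the two zeros lie? Counted from the complex of the two partners the barrier in electronic energy at B3LYP-D3(BJ)/ma-def2-SVP (with p functions on hydrogen) in a conductor-like polarizable continuum model of acetonitrile is 5.3 kcal/mol higher than counted from the separated molecules. One caution: in a basis of this size each partner borrows the other's basis functions once the two are close, which lowers the complex and the transition state by a few kcal/mol against the separated molecules (basis-set superposition).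

Where does the step lead? The path ends with a reaction energy in electronic energy between the minima at the two ends of the path at ωB97M-V/def2-TZVP//B3LYP-D3(BJ)/ma-def2-SVP (with p functions on hydrogen) in a conductor-like polarizable continuum model of acetonitrile that comes to -16.0 kcal/mol. The optimisation method returns a reaction energy in electronic energy between the minima at the two ends of the path at B3LYP-D3(BJ)/ma-def2-SVP (with p functions on hydrogen) in a conductor-like polarizable continuum model of acetonitrile that comes to -19.1 kcal/mol. The separate molecules show a reaction energy in electronic energy between the separate, relaxed molecules of the two sides at ωB97M-V/def2-TZVP//B3LYP-D3(BJ)/ma-def2-SVP (with p functions on hydrogen) in a conductor-like polarizable continuum model of acetonitrile that comes to -14.9 kcal/mol. The blind forecast of -10.0 kcal/mol for the reaction energy in electronic energy between the separate, relaxed molecules of the two sides at ωB97M-V/def2-TZVP//B3LYP-D3(BJ)/ma-def2-SVP (with p functions on hydrogen) in a conductor-like polarizable continuum model of acetonitrile lies 4.9 kcal/mol over the calculated value.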